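Here is the problem as it is set. You are given the step `[H]/N=[CH:8]/[O:9][C:2](=O)/[CH:1]=N/[H]>>O=[C:2]=[O:9].[H]/N=[CH:8]/[CH:1]=N/[H]`, in which one molecule gives two. How high is the barrier, and which of the bonds C8-O9 and C8-C1 is further along at the transition state? The convention for the answer: what follows is electronic energy at B3LYP-D3/TZVP in the gas phase wherever nothing else is named, with each barrier counted from the reactant as the data set optimised it on its own. Bond orders and charges are ours, at B3LYP-D3(BJ)/def2-SVP on the geometries of the RGD1 data set; the energies are that set's own, at B3LYP-D3/TZVP; the set assigned the saddle point to this reaction with a trained classifier, and it reports no path followed from it at a DFT level.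

Now the solution, and you begin with the drawing. What holds the reactant `[H]/N=[CH:8]/[O:9][C:2](=O)/[CH:1]=N/[H]` in one piece? An ester-like link: C1 is bonded to the carbonyl carbon C2, C2 to O9, and O9 to C8. Both C1 and C8 are imine carbons, each with one hydrogen. On the product side you find `O=[C:2]=[O:9]` and `[H]/N=[CH:8]/[CH:1]=N/[H]`. So you can list the changes. C2-C1 breaks. C8-O9 breaks. C8-C1 forms as a new bond between the two imine carbons. C2-O9, single in the reactant, rises to a double bond in the small product.

What kind of transition state goes with that? Count the atoms involved: C1, C2, O9 and C8. They form a ring of four atoms.

What would somebody say who had only the drawings? The forecaster reasoned that C1 could spread the electron pair left to it onto its imine nitrogen (a mistake, since that pair would lie in an in-plane orbital on C1, orthogonal to the imine π bond) and so act as a nucleophile. It reasoned that C8 would be electrophilic enough to take up those electrons. The forecaster thought the departing three-atom unit an excellent leaving group. The forecaster concluded that a polar, uneven transition state should bring the barrier under that of a bare four-centre shift, while the small ring and the loss of two single bonds should keep it from being easy. For the geometry, it expected the new carbon-carbon contact to be long and the carbon-oxygen bond at C8 to be considerably stretched.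

How high is the climb? The calculation gives a barrier of 68.1 kcal/mol in electronic energy at B3LYP-D3/TZVP in the gas phase (above the reactant as the data set optimised it on its own). On the height: the blind forecast of 38.0 kcal/mol for the barrier in electronic energy at B3LYP-D3/TZVP in the gas phase (above the reactant as the data set optimised it on its own) lies 30.1 kcal/mol under the calculated value. For the balance between the two sides the calculation gives a reaction energy in electronic energy at B3LYP-D3/TZVP in the gas phase (between the molecules of the two sides, each as the data set optimised it on its own) that comes to -14.0 kcal/mol. The way back from the two products has an 82.1 kcal/mol reverse barrier in electronic energy at B3LYP-D3/TZVP in the gas phase (above the separate products, each as the data set optimised it on its own).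

Now look at the four-membered ring itself. The calculated saddle point shows lengths of 2.04 Å for C8-C1 and 1.75 Å for C2-C1 and 2.07 Å for C8-O9 at the transition state. On the new bond: the forecast of 2.10 Å for C8-C1 is 0.06 Å longer than the calculated value and counts as a hit. On the bond from C8 to oxygen: the forecast of 1.90 Å for C8-O9 is 0.17 Å shorter than the calculated value.

Distances alone leave the second question open, and you need a common scale. A word on that scale: bond orders are Wiberg bond orders in the IAO basis and charges are IAO charges, at B3LYP-D3(BJ)/def2-SVP on the data set's geometries. How far has each bond come? For the link to oxygen, C8-O9 has made 79% of its change in bond order at the transition state. For the new link between the imine carbons, C8-C1 has made 32% of its change in bond order. The bond orders themselves show C8-O9 with a bond order of 0.21 and C8-C1 with a bond order of 0.33. What about the bond inside the departing unit? The calculation finds C2-O9 with a bond order of 1.49. Where does the charge sit in the ring? The calculation puts -0.47 e on O9 and 0.20 e on C8.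

Answer: a barrier of 68.1 kcal/mol in electronic energy at B3LYP-D3/TZVP in the gas phase (above the reactant as the data set optimised it on its own); C8-O9 further along than C8-C1 at the transition state.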